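`N[C@H:1]([N:4]=[C:9]=O)[C:5](=O)O`

Let us begin with the ring of four atoms at the saddle point, C1, N4, C9 and C5, and put the whole step on the board: `N[C@H:1]([N:4]=[C:9]=O)[C:5](=O)O>>N/[CH:1]=[N:4]/[C:9](=O)[C:5](=O)O`.

Reading the left side, we see C1 carrying an amino group, a hydrogen, N4 and the carboxyl carbon C5. N4 is doubly bonded to C9, and C9 is doubly bonded to an oxygen, which makes an isocyanate group. On the right side, C5 is bonded to C9, and C1 still carries its amino group and its hydrogen. C5-C9 forms and C1-C5 breaks. C1-N4 rises to a double bond, and N4-C9 drops to a single bond. We count one bond formed and one bond broken, with two bonds changing their order, all among these four atoms.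

We take the saddle point and the minima on both sides from an optimisation at B3LYP-D3(BJ)/def2-SVP in the gas phase. Every other level on our board is a single point on those structures. Two questions are open. How high is the barrier at each level? And what separates the two ends of the path at each level?

What follows is electronic energy at B3LYP-D3(BJ)/def2-SVP in the gas phase wherever nothing else is named, with each barrier counted from the minimum at the reactant end of the path. For the level of the optimisation itself, we write down a barrier of 59.2 kcal/mol in electronic energy above the minimum at the reactant end of the path at B3LYP-D3(BJ)/def2-SVP in the gas phase. The first single point on our structures brings a barrier of 59.6 kcal/mol in electronic energy above the minimum at the reactant end of the path at B3LYP/def2-SVP//B3LYP-D3(BJ)/def2-SVP in the gas phase. The second single point brings a barrier of 61.2 kcal/mol in electronic energy above the minimum at the reactant end of the path at M06-2X/def2-TZVP//B3LYP-D3(BJ)/def2-SVP in the gas phase. The third brings a barrier of 59.6 kcal/mol in electronic energy above the minimum at the reactant end of the path at ωB97M-V/def2-TZVP//B3LYP-D3(BJ)/def2-SVP in the gas phase.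

Now the two ends of the path, in the same sequence of levels. Starting from the level of the optimisation, we have a reaction energy of 1.1 kcal/mol in electronic energy between the minima at the two ends of the path at B3LYP-D3(BJ)/def2-SVP in the gas phase. Beside it we write a reaction energy of 0.8 kcal/mol in electronic energy between the minima at the two ends of the path at B3LYP/def2-SVP//B3LYP-D3(BJ)/def2-SVP in the gas phase. The third entry is a reaction energy of 4.0 kcal/mol in electronic energy between the minima at the two ends of the path at M06-2X/def2-TZVP//B3LYP-D3(BJ)/def2-SVP in the gas phase. The fourth entry is a reaction energy of 2.8 kcal/mol in electronic energy between the minima at the two ends of the path at ωB97M-V/def2-TZVP//B3LYP-D3(BJ)/def2-SVP in the gas phase.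

Back to the barrier, then, and to how far each entry stands from the one at the level of the optimisation. We start with the dispersion term. At B3LYP-D3(BJ)/def2-SVP, in electronic energy, the D3(BJ) dispersion term moves the barrier, counted from the minimum at the reactant end of the path, by 0.4 kcal/mol, which counts as about the same. Taking the next entry on the board, in electronic energy in the gas phase, the change from B3LYP-D3(BJ)/def2-SVP to M06-2X/def2-TZVP//B3LYP-D3(BJ)/def2-SVP raises the barrier, counted from the minimum at the reactant end of the path, by 2.0 kcal/mol. For the final entry, in electronic energy in the gas phase, the change from B3LYP-D3(BJ)/def2-SVP to ωB97M-V/def2-TZVP//B3LYP-D3(BJ)/def2-SVP moves the barrier, counted from the minimum at the reactant end of the path, by 0.4 kcal/mol, which counts as about the same.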